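In `C=[CH:8][C:4]1(C)[N:5]=[C:2]1N>>C=[CH:8][C:2]1(N)[N:5]=[C:4]1C` the bond to be made is C2-C8 and the bond to be broken is C4-C8. By its class are meant the steps of two public data sets, computed anew, that share its pattern of bonds formed, broken and changed in order between the same elements. The reactant is a neutral molecule built on a three-membered ring of two carbons and one nitrogen, and the ring holds one double bond, between carbon and nitrogen. C2 is the ring carbon of that double bond, and outside the ring it bears an amino group. N5 is the ring nitrogen, doubly bonded to C2 and singly bonded to C4, and it bears no substituent. C4 is the saturated ring carbon: it bears a methyl group and a vinyl group. C8 is the vinyl carbon attached to the ring; it carries one hydrogen and is doubly bonded to a methylene end. That methylene end stands outside every bond that changes, and the vinyl double bond is drawn alike on both sides of the reaction. The bond between the two ring carbons is also drawn alike on both sides, and the ring keeps its three atoms. The vinyl group passes from C4 to the neighbouring ring carbon C2 and stays attached through C8: C2-C8 forms and C4-C8 breaks. Within the ring, C4-N5 rises to a double bond and C2-N5 drops to a single bond. In the product, also neutral, C2 is the saturated ring carbon and bears the amino and vinyl groups, while C4 is the ring carbon of the new double bond to N5 and bears the methyl group as its one substituent. On geometries from B3LYP-D3(BJ)/def2-SVP throughout: electronic energies in the gas phase, with barriers from the minimum at the reactant end of the path. At M06-2X/def2-TZVP this step's barrier is 83.9 kcal/mol, at ωB97M-V/def2-TZVP 84.2 kcal/mol: a move by +0.3 kcal/mol. Its class, 135 steps computed alike, has a median of +0.7 kcal/mol for that change, with eight of ten from -1.7 kcal/mol to +2.5 kcal/mol: this step lies inside that span. What to allow for on a next step of this class computed alike: 2.4 kcal/mol around the barrier at M06-2X/def2-TZVP with the class's median added, as in eight of ten or more of these steps. For this step too the sum came within the allowance: 84.6 kcal/mol, 0.4 kcal/mol from its barrier at ωB97M-V/def2-TZVP; without the median added the miss is 0.3 kcal/mol; this step is itself among the 135 steps counted.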